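Three bonds have to be made or broken in `N#Cc1cccc[c:5]1[C:6](=O)[N:2]=[N+:8]=[N-:3]>>N#Cc1cccc[c:5]1[N:2]=[C:6]=O.[N:8]#[N:3]`: C5-N2 forms, while C5-C6 and N2-N8 break. As drawn, from left to right, this step is a Curtius rearrangement. In the reactant `N#Cc1cccc[c:5]1[C:6](=O)[N:2]=[N+:8]=[N-:3]`, the carbonyl carbon C6 is bonded to the ring carbon C5, to its oxygen and to N2, and N2 begins the chain of three nitrogen atoms N2, N8 and N3. The six-membered ring carries a cyano group on the carbon next to C5, and that group stays unchanged in the drawing. In `N#Cc1cccc[c:5]1[N:2]=[C:6]=O` the ring carbon C5 is bonded to N2, and N2 is bonded to C6, which keeps its oxygen. The ring thus changes its partner at C5, from C6 to N2. C6-N2 rises to a double bond in that structure. N8 and N3 leave as `N#N`, and N8-N3 rises to a triple bond. This much can be read from the drawing. It leaves open how high the path climbs, where along it the transition state stands, and how the changes of the three bonds are spaced.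

The setting, unless another is named: electronic energy, B3LYP-D3(BJ)/def2-SVP, the gas phase, with a barrier measured from the minimum at the reactant end of the path. Throughout, by bond order is meant the Wiberg bond order in the IAO basis. The atoms to watch are C5, C6, N2 and N8. 2% of the way along the stretch of the path in which the bonds change, the electronic energy at B3LYP-D3(BJ)/def2-SVP in the gas phase lies 14.8 kcal/mol above the minimum at the reactant end of the path; C5-N2 measures 2.35 Å (bond order 0.02), C5-C6 measures 1.52 Å (0.93), N2-N8 measures 1.36 Å (1.29).

Where does the transition state lie? The transition state comes at 22% of the stretch of the path in which the bonds change. How high is it? The calculation places there a barrier that comes to 38.4 kcal/mol above the minimum at the reactant end of the path, in electronic energy at B3LYP-D3(BJ)/def2-SVP in the gas phase. Beside that stands a barrier that comes to 28.7 kcal/mol above the minimum at the reactant end of the path, in electronic energy at ωB97M-V/def2-TZVP//B3LYP-D3(BJ)/def2-SVP in the gas phase. How far have the bond changes come at this saddle point? Judged by how far the bond changes have come at the transition state, 35% on average (under 40% early, over 60% late), the transition state is early; the per cent of the stretch says where it lies on the way, which is another measure. How do N2-N8 and the two bonds at C5 stand against each other there? N2-N8 is further along than C5-N2 at the transition state, and N2-N8 is further along than C5-C6 at the transition state.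

Do the bonds change together or one after the other? Along the path C5-N2 lags behind N2-N8, and along the path N2-N8 changes before C5-C6. The stretch can be marked bond by bond. N2-N8 is half changed at 16% of the stretch of the path in which the bonds change. At C5, C5-N2 is half changed at 43% of that stretch, and C5-C6 is half changed at 43% of that stretch. Along the path the bonds change in one stage.

C5-N2, C5-C6 and N2-N8 are the bonds to read once more. 98% of the way along the stretch of the path in which the bonds change, the electronic energy at B3LYP-D3(BJ)/def2-SVP in the gas phase lies 34.4 kcal/mol below the minimum at the reactant end of the path; C5-N2 measures 1.42 Å (bond order 0.98), C5-C6 measures 2.15 Å (0.05), N2-N8 measures 2.72 Å (0.01). From the point at 98% of that stretch the energy has 17.0 kcal/mol yet to fall to the minimum at the product end of the path. The calculation gives a reaction energy that comes to -51.4 kcal/mol between the minima at the two ends of the path, in electronic energy at B3LYP-D3(BJ)/def2-SVP in the gas phase. This step's reaction energy is better taken from ωB97M-V/def2-TZVP, which on the same geometries gives -59.6 kcal/mol.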